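`C[C:6]#[N+:8][O-:9].C[C:7]1=[CH:3]CCC1=O`

Look at the two partners before you touch a number. Every member starts from the same `C[C:6]#[N+:8][O-:9]`, in which C6 carries a methyl group and is joined to N8, and N8 is joined to O9. The other partner is a ring of five atoms holding a ketone and a carbon-carbon double bond. That double bond runs from C7 to C3. C3 bears a hydrogen and a ring methylene in every member. C7 is bonded to the ketone carbon, and it carries the group that changes: `CC1=CCCC1=O` has a methyl group there, `COC1=CCCC1=O` a methoxy group, `O=C1CCC=C1Br` a bromine and `COC(=O)C1=CCCC1=O` a methoxycarbonyl group.

What happens in the step? Take the methyl member as your example: `C[C:6]#[N+:8][O-:9].C[C:7]1=[CH:3]CCC1=O>>C[C:6]1=[N:8][O:9][C@@H:3]2CCC(=O)[C@:7]12C`. C6-C7 forms and O9-C3 forms, two new bonds in the same step. C7-C3 drops to a single bond, and C6-N8 drops from a triple to a double bond. At the transition state the reacting atoms C6, N8, O9, C3 and C7 form a ring of five atoms, in all four members. The varied group therefore stands directly on a carbon that takes a new bond.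

How do you sort the four by what you can see? Sort them by the atom that joins the group to C7: a carbon in the methyl and methoxycarbonyl members, an oxygen in the methoxy member, a bromine in the bromo member. In the methoxycarbonyl member, C7 has two carbonyl carbons as neighbours.

What stays open? How high is each barrier, and which other quantity moves with it from member to member?

What follows is electronic energy at ωB97M-V/def2-TZVP on geometries from B3LYP-D3(BJ)/def2-SVP in the gas phase wherever nothing else is named, with each barrier counted from the separated molecules. How high, then, is the climb? The calculation places the four members in rising order of the barrier in electronic energy above the separated molecules at ωB97M-V/def2-TZVP//B3LYP-D3(BJ)/def2-SVP in the gas phase: the methoxycarbonyl member, 6.4 kcal/mol; the bromo member, 9.9 kcal/mol; the methyl member, 11.6 kcal/mol; the methoxy member, 13.8 kcal/mol. Those four cover a range of 7.4 kcal/mol between the lowest and the highest value of the barrier in electronic energy above the separated molecules at ωB97M-V/def2-TZVP//B3LYP-D3(BJ)/def2-SVP in the gas phase in the series.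

Now look inside the saddle points, and for that you need a convention too: by bond order is meant the Wiberg bond order in the IAO basis, by charge the IAO charge, at B3LYP-D3(BJ)/def2-SVP. Where along the path do they stand? The transition state is early in all four members. Which of the two new bonds has come further in the methyl and bromo members? At the transition state of the methyl member, O9-C3 and C6-C7 are about equally far along, and O9-C3 and C6-C7 are about equally far along at the transition state of the bromo member. Turn to the methoxy member: C6-C7 has made 32% of its change in bond order at the transition state of the methoxy member, and O9-C3 has made 33% of its change in bond order. In the methoxycarbonyl member, C6-C7 has made 26% of its change in bond order at the transition state of the methoxycarbonyl member, and O9-C3 has made 36% of its change in bond order.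

How long is C6-C7 at these saddle points? The calculation has C6-C7 measuring 2.25 Å at the transition state of the methoxycarbonyl member and C6-C7 measuring 2.21 Å at the transition state of the bromo member. Beside these stand C6-C7 measuring 2.22 Å at the transition state of the methyl member and C6-C7 measuring 2.16 Å at the transition state of the methoxy member.

Now take the charge on C7, the atom that carries the group. The members stand in rising order of the charge on C7 at the transition state: the bromo member, -0.16 e, and the methoxycarbonyl member, -0.16 e, about the same; the methyl member, -0.07 e; the methoxy member, 0.11 e. Does the charge on C7 go along with the barrier?

Among the four members, in every pair that differs in both, the lower barrier in electronic energy above the separated molecules at ωB97M-V/def2-TZVP//B3LYP-D3(BJ)/def2-SVP in the gas phase goes with the more negative charge on C7 at the transition state; in one further pair the barrier differs though that charge does not.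

Now turn to C3, the other carbon of the double bond. Here the computed members stand in rising order of the charge on C3 at the transition state: the methoxy member, -0.11 e; the methyl member, -0.06 e, and the bromo member, -0.05 e, about the same; the methoxycarbonyl member, -0.01 e. And does the charge on C3 go along with the barrier?

Among the four members, in every pair that differs in both, the lower barrier in electronic energy above the separated molecules at ωB97M-V/def2-TZVP//B3LYP-D3(BJ)/def2-SVP in the gas phase goes with the less negative charge on C3 at the transition state; in one further pair the barrier differs though that charge does not.

Last comes the energy of the whole step. The members line up in rising order of the reaction energy in electronic energy between the separate, relaxed molecules of the two sides at ωB97M-V/def2-TZVP//B3LYP-D3(BJ)/def2-SVP in the gas phase: the methoxycarbonyl member, -46.5 kcal/mol; the bromo member, -45.2 kcal/mol, and the methyl member, -44.7 kcal/mol, about the same; the methoxy member, -41.2 kcal/mol. Does the reaction energy go along with the barrier here?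

Among the four members, in every pair that differs in both, the lower barrier in electronic energy above the separated molecules at ωB97M-V/def2-TZVP//B3LYP-D3(BJ)/def2-SVP in the gas phase goes with the lower reaction energy between the separate, relaxed molecules of the two sides; in one further pair the barrier differs though the reaction energy does not.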